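Here is the step I have to think through: `[CH2:9]=[N+:4]=[N-:7].CS[C:1]1=[CH:8]C(=O)C=CC1=O>>CS[C@@:1]12C(=O)C=CC(=O)[C@@H:8]1[CH2:9][N:4]=[N:7]2`. Partner A is `[CH2:9]=[N+:4]=[N-:7]`, which bears N4, N7 and C9, and partner B is `CS[C:1]1=[CH:8]C(=O)C=CC1=O`, which bears C1 and C8.

I take the frontier orbitals as my starting point. On one side I note the HOMO of partner A at -6.1 eV at B3LYP-D3(BJ)/def2-SVP and the LUMO of partner A at -1.4 eV at B3LYP-D3(BJ)/def2-SVP. On the other side I note the HOMO of partner B at -6.5 eV at B3LYP-D3(BJ)/def2-SVP and the LUMO of partner B at -3.6 eV at B3LYP-D3(BJ)/def2-SVP. Which way across do the electrons go? I compare the two crossings. The gap from the HOMO of partner B to the LUMO of partner A at B3LYP-D3(BJ)/def2-SVP, 5.2 eV, is larger than the gap from the HOMO of partner A to the LUMO of partner B at B3LYP-D3(BJ)/def2-SVP, 2.5 eV.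

The step drawn here, read from left to right, is a 1,3-dipolar cycloaddition of a diazo compound to an alkene.

Now I read the structures. C9 is the methylene end of partner A, N4 is the central nitrogen, and N7 is the terminal one. As drawn, N4 carries the positive charge and N7 the negative charge. Partner B is a ring of six atoms. C1 bears the methylthio group and C8 bears a hydrogen, and each of them has a carbonyl carbon next to it. C9-C8 and N7-C1 are the new bonds, so a new ring of five atoms closes. C8-C1 drops to a single bond. C9-N4 drops to a single bond too.

That leaves me with open questions. Do the two new bonds move in step? Where on the path does the saddle point lie? What does it cost to get there?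

By bond order is meant the Wiberg bond order in the IAO basis, by charge the IAO charge, at B3LYP-D3(BJ)/def2-SVP.

I go to the saddle point. Its structure has lengths of 2.08 Å for C9-C8 and 2.50 Å for N7-C1 at the transition state. I set beside these the product values, C9-C8 at 1.53 Å at the product end of the path and N7-C1 at 1.51 Å. Which bond moves ahead? Along the path C9-C8 changes before N7-C1. The bond order of C9-C8 at the transition state, 0.42, is larger than that of N7-C1, 0.21. C9-C8 has covered 43% of the way to its product bond order at the transition state, and N7-C1 has covered 21% of the way to its product bond order. And the two bonds that give way? The saddle point holds a C8-C1 bond order of 1.40 and a C9-N4 bond order of 1.26.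

Where does this point stand between the two ends? This is an early transition state. Does the path pause anywhere? The path has a single stage.

Now I need energies. The level is ωB97M-V/def2-TZVP//B3LYP-D3(BJ)/def2-SVP in the gas phase, the energies are given in enthalpy and a barrier is counted from the separated molecules, unless something else is named.

Which partner pays for bending into shape, and how much? The electronic distortion energy of partner B at B3LYP-D3(BJ)/def2-SVP in the gas phase, 7.6 kcal/mol, is smaller than that of partner A, 17.4 kcal/mol. I put the whole balance down next. The 17.4 kcal/mol of electronic energy to distort partner A, the 7.6 kcal/mol of electronic energy to distort partner B and the electronic interaction energy of -19.9 kcal/mol between them add up to the barrier of 5.1 kcal/mol in electronic energy above the separated molecules at B3LYP-D3(BJ)/def2-SVP in the gas phase.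

How high is the barrier in enthalpy? The calculation gives a barrier that comes to 9.4 kcal/mol in enthalpy above the separated molecules at ωB97M-V/def2-TZVP//B3LYP-D3(BJ)/def2-SVP in the gas phase. And where does the step end? It closes with a -29.2 kcal/mol reaction energy in enthalpy between the separate, relaxed molecules of the two sides at ωB97M-V/def2-TZVP//B3LYP-D3(BJ)/def2-SVP in the gas phase.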